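Start with the structures as drawn: `Cl[C:6]1=[C:4](c2ccncc2)[C@@H:3]2CC[C@H:8]1[C:1]2=[O:9]>>[O+:9]#[C-:1].Cl[C:6]1=[CH:8]CC[CH:3]=[C:4]1c1ccncc1`. C1 carries the carbonyl oxygen O9 and is bonded to C3 and C8, and each of these two carbons bears one hydrogen and one methylene group. Next to C3 stands C4, which bears the pyridyl ring. Next to C8 stands C6, which bears the chlorine, and C4 and C6 share a double bond. The reactant thus holds a six-membered carbon ring with a carbonyl group as its one-atom bridge.

What has to change can also be read off. C8-C1 and C3-C1 break, so C1 leaves with O9. C8-C6 rises to a double bond, C4-C3 rises to a double bond, C1-O9 rises to a triple bond, and C6-C4 drops to a single bond.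

As drawn, from left to right, this step is a cheletropic loss of carbon monoxide from a cyclic ketone to a diene.

A name puts no height on anything, so what has to be known? Which energy is meant, counted from where? How high is the saddle point on that scale, and does the height stay put once vibrations and temperature enter? And where do the two ends of the path lie?

The convention comes before any figure: energies are given in electronic energy at ωB97M-V/def2-TZVP//B3LYP-D3(BJ)/def2-SVP in the gas phase and a barrier is counted from the reactant at its lowest located minimum, unless something else is named. In the calculation, bare electronic energy is the starting point, and the step faces a 38.4 kcal/mol barrier in electronic energy above the reactant at its lowest located minimum at ωB97M-V/def2-TZVP//B3LYP-D3(BJ)/def2-SVP in the gas phase.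

Is that the figure to quote? What becomes of it once the vibrational ground states of both structures count? The saddle point then stands behind a 35.7 kcal/mol barrier in electronic energy with zero-point energy above the reactant at its lowest located minimum at ωB97M-V/def2-TZVP//B3LYP-D3(BJ)/def2-SVP in the gas phase. And with thermal terms included? The step now has a 36.2 kcal/mol barrier in enthalpy above the reactant at its lowest located minimum at ωB97M-V/def2-TZVP//B3LYP-D3(BJ)/def2-SVP in the gas phase.

The free energy of activation is the difference in free energy between the transition state and the reactant, the quantity that rate theory works with. Computed with every vibration harmonic, it comes out as a 34.9 kcal/mol barrier in free energy (harmonic, 1 atm) above the reactant at its lowest located minimum at ωB97M-V/def2-TZVP//B3LYP-D3(BJ)/def2-SVP in the gas phase.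

Does that figure depend on how the low modes are handled? Their treatment after Grimme brings a 35.2 kcal/mol barrier in free energy (low modes after Grimme, 1 atm) above the reactant at its lowest located minimum at ωB97M-V/def2-TZVP//B3LYP-D3(BJ)/def2-SVP in the gas phase. Does the standard state matter as well? The harmonic treatment at the other standard state has a 34.9 kcal/mol barrier in free energy (harmonic, 1 M) above the reactant at its lowest located minimum at ωB97M-V/def2-TZVP//B3LYP-D3(BJ)/def2-SVP in the gas phase. The Grimme treatment at that standard state has a 35.2 kcal/mol barrier in free energy (low modes after Grimme, 1 M) above the reactant at its lowest located minimum at ωB97M-V/def2-TZVP//B3LYP-D3(BJ)/def2-SVP in the gas phase.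

Which of these is the barrier? Each belongs to the same saddle point, and each needs its kind of energy named beside it.

Where does the step lead? The step has a reaction energy that comes to 6.9 kcal/mol in electronic energy between the minima at the two ends of the path at ωB97M-V/def2-TZVP//B3LYP-D3(BJ)/def2-SVP in the gas phase. The path also shows a reaction energy that comes to 10.0 kcal/mol in electronic energy between the minima at the two ends of the path at B3LYP-D3(BJ)/def2-SVP in the gas phase.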